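`CC(C)(C)/[CH:6]=[CH:4]/[CH2:2][SiH:5](C)C>>CC(C)(C)[C@H:6]([SiH:5](C)C)[CH:4]=[CH2:2]`

`CC/[CH:6]=[CH:4]/[CH2:2][SiH:5](C)C>>CC[C@H:6]([CH:4]=[CH2:2])[SiH:5](C)C`

The two reactions drawn here belong to one class: read from left to right, each is a 1,3-silyl shift of an allylsilane.

What stays the same in both reactions is the reacting stretch of the chain: a silicon, Si5, bonded to the methylene carbon C2, which is joined to the double bond between C4 and C6. Si5 carries one hydrogen and two methyl groups, and these stay on it throughout. Each starting molecule is an open-chain alkene, drawn trans, with the silyl-bearing methylene on C4 and one alkyl group on C6. In both the tert-butyl member and the ethyl member, the Si5-C6 bond forms and the Si5-C2 bond breaks, so the silicon passes from one end of the three-carbon unit to the other. C4-C6 drops to a single bond and C2-C4 rises to a double bond. The one group that is changed is the group on C6: a tert-butyl group in the tert-butyl member, an ethyl group in the ethyl member. It sits directly on C6, an atom that gains a bond to Si5. Each product is a terminal alkene whose vinyl group is attached to C6, which now holds four different groups: hydrogen, the silyl group, the vinyl group and the tert-butyl or ethyl group.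

At 1.0 kcal/mol or less a gap counts as too close to call; both media use one set of geometries, optimised in the gas phase; the two barriers have the same kind of zero: the reactant at its lowest located minimum; the numbers compared are electronic energies at B3LYP-D3(BJ)/def2-SVP.

The tert-butyl member's barrier stands at 52.1 kcal/mol and the ethyl member's at 51.2 kcal/mol in the gas phase: the two lie 0.9 kcal/mol apart, too close to call.

In a conductor-like polarizable continuum model of toluene one finds a barrier of 51.9 kcal/mol for the tert-butyl member and of 50.8 kcal/mol for the ethyl member: the ethyl member has the lower barrier, by 1.1 kcal/mol.

With the change of medium the tert-butyl member's barrier moves by -0.2 kcal/mol and the ethyl member's by -0.4 kcal/mol: the gap (the ethyl member's barrier less the tert-butyl member's) goes from -0.9 kcal/mol to -1.1 kcal/mol and so moves by 0.2 kcal/mol.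

Taking the counted pairs of the class together, 245 pairs of 186 reactions, 0.6 kcal/mol is the median size of a barrier's move and 0.2 kcal/mol that of a gap's; eight of ten gaps move by 0.5 kcal/mol or less; where the gap is called in the gas phase, in 158 pairs, the order holds in the conductor-like model of toluene in 154, turns in none and is too close to call in 4; this pair is one of those counted.

When a further pair of the class is taken up, the gap in the gas phase stands for the gap in the conductor-like model of toluene, give or take 0.5 kcal/mol in eight cases of ten; against a gap's 0.2 kcal/mol, a barrier's own median move is 0.6 kcal/mol: twice as much or more; these numbers leave aside how near the continuum model comes to the truth.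

This pair's own move of the gap, 0.2 kcal/mol, lies within the 0.5 kcal/mol that covers eight cases of ten; and an order that cannot be called in the gas phase is called in the conductor-like model of toluene: the lower barrier is the ethyl member's.

How often such an estimate holds was counted on some computed cases of the class; for further cases it may hold less often.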